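A: On seeing `C=N[C:7](C)([N:5](C=[NH2+])[NH-:3])[CH3:6]`, the forecaster thought of a cyclic elimination in one stroke. It pictured the anionic N3 pulling H6 off the methyl carbon C6 while C7 lets go of N5.

B: What can be read off the drawing before any reasoning?

A: N3 carries the formal negative charge and sits on N5. N5 is joined to the quaternary carbon C7 and to the carbon of the cationic end. C6 is a methyl group on C7. The products are `C=N[C:7](=[CH2:6])C` and `N/C=[N:5]/[NH2:3]`. N3-H6 forms, C6-H6 breaks and C7-N5 breaks.

B: How did the forecaster weigh the barrier?

A: The forecaster reasoned that the small cycle through which H6 must travel would be uncomfortable and would add to the cost. Against that, the forecaster argued that N3 should be a very strong base and would attack the hydrogen willingly. It reasoned that both formal charges would be quenched at once, so the step should be strongly downhill. Balancing these, the forecaster expected a barrier of middling height.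

B: And where would the saddle point lie?

A: The forecaster thought that so downhill a step should not have a late transition state. It reasoned that breaking two bonds at once would push the saddle point toward the middle, so it guessed central. The hydrogen was expected to stand closer to C6 than to N3, with the old bond stretched and the new one still long.

B: Then to the optimised geometry. Where is the hydrogen?

A: Start with the bond that gives it up. The reactant minimum has C6-H6 measuring 1.10 Å at the reactant end of the path, and the saddle point shows C6-H6 measuring 1.25 Å at the transition state. On that length, the forecast of 1.30 Å for C6-H6 came out 0.05 Å too long, which counts as a hit.

B: And on the nitrogen side?

A: There the computed structure has N3-H6 measuring 1.48 Å, on the way to N3-H6 measuring 1.02 Å at the product end of the path. The blind forecast of 1.40 Å for N3-H6 at the transition state came out 0.08 Å too short, which counts as a hit.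

B: What about the bond from C7 to the leaving nitrogen?

A: The calculation finds C7-N5 measuring 1.54 Å at the reactant end of the path and C7-N5 measuring 2.13 Å at the transition state.

B: Lengths are one measure. How far have the bonds come in bond order?

A: A word on the measure: the bond orders are of Wiberg's kind, in the IAO basis and the charges are IAO charges, at B3LYP-D3(BJ)/def2-SVP. By that count, C7-N5 has covered 64% of the way to its product bond order at the transition state, while N3-H6 has covered 36% of the way to its product bond order. For the third bond, C6-H6 has covered 36% of the way to its product bond order.

B: Does the sequence along the path say something too?

A: Along the path C7-N5 changes before N3-H6, and along the path C6-H6 and N3-H6 change together. As to its form, the path has a single stage.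

B: Does C7-C6 show anything at the saddle point?

A: It has a C7-C6 bond order of 1.22 at the transition state.

B: And the charge on the basic nitrogen?

A: The analysis assigns -0.65 e on N3 at the reactant end of the path and -0.45 e on N3 at the transition state.

B: An overall figure for the position, please.

A: Across the set, the three forming and breaking bonds have made 45% of their change in bond order on average. Concerning the place of the saddle point, the blind forecast that the transition state would be central holds: the saddle point is central.

B: Now the energies. What is the convention?

A: Throughout, barriers are counted from the minimum at the reactant end of the path; unless something else is named they are given in electronic energy, in the gas phase, at ωB97M-V/def2-TZVP//B3LYP-D3(BJ)/def2-SVP. The two ends of the path are separated by a -19.4 kcal/mol reaction energy in electronic energy between the minima at the two ends of the path at ωB97M-V/def2-TZVP//B3LYP-D3(BJ)/def2-SVP in the gas phase.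

B: How high is the climb, and does the functional matter?

A: The geometry's own method yields an 18.3 kcal/mol barrier in electronic energy above the minimum at the reactant end of the path at B3LYP-D3(BJ)/def2-SVP in the gas phase. A second functional puts it at a 27.3 kcal/mol barrier in electronic energy above the minimum at the reactant end of the path at M06-2X/def2-TZVP//B3LYP-D3(BJ)/def2-SVP in the gas phase. The reference value is a 27.7 kcal/mol barrier in electronic energy above the minimum at the reactant end of the path at ωB97M-V/def2-TZVP//B3LYP-D3(BJ)/def2-SVP in the gas phase. For this height, the blind forecast of 28.0 kcal/mol for the barrier in electronic energy above the minimum at the reactant end of the path at ωB97M-V/def2-TZVP//B3LYP-D3(BJ)/def2-SVP in the gas phase came out 0.3 kcal/mol too high, which counts as a hit.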